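`C[Si](C)(C)Oc1cccc[c:6]1[N+:4]#[C-:8]`

The ring carbon C6 carries an isocyano group through N4, and N4 is triple-bonded to the terminal carbon C8. N4 bears the positive formal charge and C8 the negative one. The neighbouring ring carbon bears a trimethylsilyloxy group. The step is drawn as `C[Si](C)(C)Oc1cccc[c:6]1[N+:4]#[C-:8]>>C[Si](C)(C)Oc1cccc[c:6]1[C:8]#[N:4]`. The labels show that C6-C8 forms and C6-N4 breaks, while N4 and C8 remain bonded to each other. The step drawn here, read from left to right, is a rearrangement of an isocyanide to a nitrile.

The forecaster pictured C6 partly bonded to both N4 and C8 at the saddle point. It reasoned that the carbon-nitrogen bond should stay essentially intact and that bonding should persist throughout. The aryl ring was expected to ease the bridging arrangement through its pi system. The forecaster reasoned that the silyloxy group should donate electron density toward C6 through the ring and trim the barrier. The forecaster argued that a strong carbon-carbon single bond should replace a weaker carbon-nitrogen single bond and that the formal charge separation should vanish. It judged the silyloxy group too remote to alter the reaction energy.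

Barriers are counted from the reactant at its lowest located minimum; unless something else is named they are given in electronic energy, in the gas phase, at ωB97M-V/def2-TZVP//B3LYP-D3(BJ)/def2-SVP. The calculation places the saddle point at a 36.5 kcal/mol barrier in electronic energy above the reactant at its lowest located minimum at ωB97M-V/def2-TZVP//B3LYP-D3(BJ)/def2-SVP in the gas phase. The blind forecast of 38.0 kcal/mol for the barrier in electronic energy above the reactant at its lowest located minimum at ωB97M-V/def2-TZVP//B3LYP-D3(BJ)/def2-SVP in the gas phase was 1.5 kcal/mol too high, which counts as a hit.

The same saddle point can be quoted in other kinds of energy. The first correction yields a 34.9 kcal/mol barrier in electronic energy with zero-point energy above the reactant at its lowest located minimum at ωB97M-V/def2-TZVP//B3LYP-D3(BJ)/def2-SVP in the gas phase. The enthalpy of activation is the enthalpy of the saddle point minus that of the reactant, where enthalpy is the electronic energy plus zero-point and thermal energy plus the pressure-volume term. Next comes a 34.7 kcal/mol barrier in enthalpy above the reactant at its lowest located minimum at ωB97M-V/def2-TZVP//B3LYP-D3(BJ)/def2-SVP in the gas phase. One further step on this ladder yields a 35.1 kcal/mol barrier in free energy (harmonic, 1 atm) above the reactant at its lowest located minimum at ωB97M-V/def2-TZVP//B3LYP-D3(BJ)/def2-SVP in the gas phase. With the low modes treated apart, the figure is a 35.0 kcal/mol barrier in free energy (low modes after Grimme, 1 atm) above the reactant at its lowest located minimum at ωB97M-V/def2-TZVP//B3LYP-D3(BJ)/def2-SVP in the gas phase. A change of standard state yields a 35.1 kcal/mol barrier in free energy (harmonic, 1 M) above the reactant at its lowest located minimum at ωB97M-V/def2-TZVP//B3LYP-D3(BJ)/def2-SVP in the gas phase. Both settings at once yield a 35.0 kcal/mol barrier in free energy (low modes after Grimme, 1 M) above the reactant at its lowest located minimum at ωB97M-V/def2-TZVP//B3LYP-D3(BJ)/def2-SVP in the gas phase.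

The structures can stay while the method changes. Keeping the structures of the saddle point and of the minima on both sides as B3LYP-D3(BJ)/def2-SVP gave them, the barrier in electronic energy above the reactant at its lowest located minimum in the gas phase is 41.0 kcal/mol at B3LYP-D3(BJ)/def2-SVP, 37.7 kcal/mol at B3LYP/6-31G(d), 40.0 kcal/mol at PBE0-D3(BJ)/def2-SVP, 37.7 kcal/mol at ωB97X-D/6-311+G(d,p) and 36.5 kcal/mol at ωB97M-V/def2-TZVP. Set against the method of the geometries, going from B3LYP-D3(BJ)/def2-SVP to B3LYP/6-31G(d)//B3LYP-D3(BJ)/def2-SVP, in electronic energy in the gas phase, lowers the barrier, counted from the reactant at its lowest located minimum, by 3.3 kcal/mol. In the same comparison, going from B3LYP-D3(BJ)/def2-SVP to ωB97X-D/6-311+G(d,p)//B3LYP-D3(BJ)/def2-SVP, in electronic energy in the gas phase, lowers the barrier, counted from the reactant at its lowest located minimum, by 3.3 kcal/mol.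

The path from isocyanide to nitrile closes with a reaction energy in electronic energy between the minima at the two ends of the path at ωB97M-V/def2-TZVP//B3LYP-D3(BJ)/def2-SVP in the gas phase that comes to -20.7 kcal/mol. Beside it stands a reaction energy in electronic energy between the minima at the two ends of the path at B3LYP-D3(BJ)/def2-SVP in the gas phase that comes to -20.4 kcal/mol. The third figure for the step is a reaction energy in electronic energy between the separate, relaxed molecules of the two sides at ωB97M-V/def2-TZVP//B3LYP-D3(BJ)/def2-SVP in the gas phase that comes to -20.7 kcal/mol. The blind forecast of -22.0 kcal/mol for the reaction energy in electronic energy between the separate, relaxed molecules of the two sides at ωB97M-V/def2-TZVP//B3LYP-D3(BJ)/def2-SVP in the gas phase was 1.3 kcal/mol too low, which counts as a hit.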